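`C/[CH:2]=[N:5]\N.C[CH2:3][N:4]=[O:9]`

Bonds to make and break among C2, C3, N4 and N5, read off the drawing: `C/[CH:2]=[N:5]\N.C[CH2:3][N:4]=[O:9]>>C[CH:2]([N:5](N)[N:4]=[O:9])[CH2:3]C`. The steps of one class all share one pattern of changing bonds between the same elements; in this step a carbon-carbon bond forms, a nitrogen-nitrogen bond forms, a carbon-nitrogen bond breaks and a carbon-nitrogen double bond becomes a single bond; the members are steps that start from two molecules, taken from a public data set and computed anew. For the class it counts which bonds change and which of them share an atom, nothing else in the molecules; no member has more than 10 non-hydrogen atoms.

Drawing it out for later, starting with what each molecule brings. One molecule is the hydrazone of acetaldehyde. Its C2 carries a methyl group and one hydrogen and is double-bonded to N5, and N5 carries an amino group. The other molecule is nitrosoethane. Its C3 is a methylene carbon with a methyl group on it and a single bond to N4, and N4 is double-bonded to O9.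

Now the changes. C3-N4 breaks, and the ethyl group is lost from N4. C3-C2 forms, joining that ethyl group to C2. N4-N5 forms, joining the nitroso group to N5. C2-N5 drops to a single bond. At the saddle point C2, C3, N4 and N5 make up a four-membered ring of reacting atoms, with O9 outside it. In the product, C2 bears the ethyl group beside its methyl group and one hydrogen, and N5 carries C2, the amino group and the nitroso group.

B3LYP-D3(BJ)/def2-SVP, gas phase, for energies, geometries and harmonic frequencies alike; in this class two molecules meet at the saddle point, and both barriers count from the separated molecules. Zero-point energy is what a molecule's vibrations keep at absolute zero; a barrier takes in its change from starting point to saddle point. +0.5 kcal/mol: that is the correction of this step, whose barrier is 45.4 kcal/mol in electronic energy and 45.9 kcal/mol with zero-point energy. Among 44 steps of this class the correction runs from 0.0 kcal/mol to +1.3 kcal/mol in four cases of five, with +0.7 kcal/mol as its median; the step told here lies inside that range. With 0.7 kcal/mol added, the electronic barrier met the barrier with zero-point energy within 0.7 kcal/mol in at least four of five counted steps; the same serves for a further step of the class. This step's own sum, 46.1 kcal/mol, misses the computed 45.9 kcal/mol by 0.2 kcal/mol: inside the margin.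

How often such an estimate holds was counted on some computed cases of the class; for further cases it may hold less often.

On the same geometries the more reliable ωB97M-V/def2-TZVP gives this step an electronic barrier of 56.5 kcal/mol.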